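Which groups sit on the reacting atoms of `C[S@@:7]([CH2:8][CH:4]=[CH2:3])=[N:6]C(=O)c1ccc(C(F)(F)F)cc1>>C[S:7][N:6](C(=O)c1ccc(C(F)(F)F)cc1)[CH2:3][CH:4]=[CH2:8]`? S7 carries a methyl group, the allyl chain through its methylene end C8, and a double bond to N6. Besides S7, N6 carries a benzoyl group whose benzene ring has a trifluoromethyl group para to the carbonyl carbon. S7 is the stereocentre of the reactant, drawn with one defined configuration.

As drawn, from left to right, this step is a [2,3] rearrangement of an allyl sulfilimine to an N-allyl sulfenamide.

What does the allyl chain look like at the start? It runs C8, C4, C3. C8 is a methylene bonded to S7, C4 is a methine carbon with one hydrogen, and C3 is a terminal methylene doubly bonded to C4. In the reactant, C3 has no bond to nitrogen or to sulfur.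

Which bonds change between these atoms? C8-S7 breaks and C3-N6 forms, so the chain changes its point of attachment from sulfur to nitrogen and is joined through its other end. C3-C4 drops to a single bond and C4-C8 rises to a double bond. The sulfur-nitrogen bond is double in the reactant and is drawn single in the product.

What is new in the product, `[CH2:8]=[CH:4][CH2:3][N:6]([S:7]C)C(=O)c1ccc(C(F)(F)F)cc1`? N6 bears three groups: S7, the benzoyl carbonyl carbon and the methylene C3. C8 is the terminal methylene of the chain. S7 bears only its methyl group and N6, and it is no longer a stereocentre.

The geometries come from B3LYP-D3(BJ)/def2-SVP; the barriers, electronic energies in the gas phase, count from the reactant at its lowest located minimum. At B3LYP-D3(BJ)/def2-SVP this step's barrier is 14.6 kcal/mol, at ωB97M-V/def2-TZVP 25.0 kcal/mol: a move by +10.4 kcal/mol. The median move among 70 steps of its class computed alike is +10.6 kcal/mol; between +9.0 kcal/mol and +12.0 kcal/mol fall eight of ten moves: this step lies inside that span. Take what B3LYP-D3(BJ)/def2-SVP gives for the barrier of a next step computed alike, add the class's median, and the result estimates the ωB97M-V/def2-TZVP barrier within an allowance of 1.6 kcal/mol: for eight of ten or more of the counted steps the allowance was enough. Left as it stands, this step's 14.6 kcal/mol at B3LYP-D3(BJ)/def2-SVP lies 10.4 kcal/mol from its barrier at ωB97M-V/def2-TZVP; adding the median gives 25.2 kcal/mol and leaves 0.2 kcal/mol: within the allowance. This step is one of the 70 steps counted.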